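`O=[C:7]=[C:4](F)F.CN(C)C(=O)[C:8]#[CH:1]`

Student: How much does the barrier of this step depend on the level of theory I pick?

Tutor: Let us begin with the bonds. The two to be made are C4-C1 and C7-C8, in the reaction `O=[C:7]=[C:4](F)F.CN(C)C(=O)[C:8]#[CH:1]>>CN(C)C(=O)[C:8]1=[CH:1][C:4](F)(F)[C:7]1=O`. No bond has to break outright. C4-C7 drops to a single bond, and the triple bond C8-C1 is drawn as the double bond of the product's ring. C4 carries the two fluorines, C7 keeps its oxygen, C8 carries the dimethylamide group and C1 its hydrogen. C4 is joined to C1 and C7 to C8, so a four-membered ring closes. As drawn, from left to right, this step is a [2+2] cycloaddition of a ketene with an alkyne to a cyclobutenone.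

The saddle point and the minima on both sides were optimised at B3LYP-D3(BJ)/def2-SVP. Each other level takes those structures as they stand and works out a new energy on them. For what comes next, unless something else is named, barriers are counted from the separated molecules and given in electronic energy, in the gas phase, at B3LYP-D3(BJ)/def2-SVP. So what does each other level do to this barrier, and in which direction? How large is each shift?

Take the dispersion term by itself: at B3LYP-D3(BJ)/def2-SVP, in electronic energy, the D3(BJ) dispersion term lowers the barrier, counted from the separated molecules, by 5.8 kcal/mol. Now a level with another functional and another basis set: set against B3LYP-D3(BJ)/def2-SVP, M06-2X/6-31G(d)//B3LYP-D3(BJ)/def2-SVP raises the barrier, counted from the separated molecules, by 2.1 kcal/mol; both barriers are in electronic energy in the gas phase. Back on the original basis set, with another functional, set against B3LYP-D3(BJ)/def2-SVP, PBE0-D3(BJ)/def2-SVP//B3LYP-D3(BJ)/def2-SVP lowers the barrier, counted from the separated molecules, by 1.9 kcal/mol; both barriers are in electronic energy in the gas phase. One further functional on that basis set remains: set against B3LYP-D3(BJ)/def2-SVP, ωB97X-D/def2-SVP//B3LYP-D3(BJ)/def2-SVP raises the barrier, counted from the separated molecules, by 3.7 kcal/mol; both barriers are in electronic energy in the gas phase.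

Those were the shifts, and you asked for the barrier as well. Here it is, level by level: on the geometries optimised at B3LYP-D3(BJ)/def2-SVP, the saddle point's and those of the minima on both sides, the barrier in electronic energy above the separated molecules in the gas phase comes to 4.6 kcal/mol at B3LYP-D3(BJ)/def2-SVP, 10.4 kcal/mol at B3LYP/def2-SVP, 6.7 kcal/mol at M06-2X/6-31G(d), 2.7 kcal/mol at PBE0-D3(BJ)/def2-SVP and 8.3 kcal/mol at ωB97X-D/def2-SVP.

There is one more question to ask of these levels: what lies between the two sides of the drawing? The calculation has a -73.7 kcal/mol reaction energy between the separate, relaxed molecules of the two sides, in electronic energy at B3LYP-D3(BJ)/def2-SVP in the gas phase. Next to it stands a -69.0 kcal/mol reaction energy between the separate, relaxed molecules of the two sides, in electronic energy at B3LYP/def2-SVP//B3LYP-D3(BJ)/def2-SVP in the gas phase. Then comes a -76.6 kcal/mol reaction energy between the separate, relaxed molecules of the two sides, in electronic energy at M06-2X/6-31G(d)//B3LYP-D3(BJ)/def2-SVP in the gas phase. After that there is a -83.1 kcal/mol reaction energy between the separate, relaxed molecules of the two sides, in electronic energy at PBE0-D3(BJ)/def2-SVP//B3LYP-D3(BJ)/def2-SVP in the gas phase. The series closes with a -79.5 kcal/mol reaction energy between the separate, relaxed molecules of the two sides, in electronic energy at ωB97X-D/def2-SVP//B3LYP-D3(BJ)/def2-SVP in the gas phase.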